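I start with the drawing: `O=[C:1]1[CH2:4][C@@H:9](c2ccccn2)[O:3]1>>O=[C:1]=[O:3].c1ccc([CH:9]=[CH2:4])nc1`. The ring on the left has four atoms, and I walk round it. C1 is a carbonyl carbon. It carries one oxygen outside the ring and is bonded to the ring oxygen O3, so C1 and O3 make up an ester link inside the ring. Next to C1 sits C4, a plain methylene. C4 is bonded to C9. C9 carries one hydrogen and a pyridine ring, attached through the carbon beside the ring nitrogen, and C9 closes the four-membered ring back to O3.

On the right the ring is gone. C4-C1 breaks. C9-O3 breaks. C4-C9 rises to a double bond, and O3-C1 rises to a double bond. C1 leaves with both of its oxygens. C4 and C9 stay on the pyridine ring as a vinyl group.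

The step drawn here, read from left to right, is a loss of carbon dioxide from a beta-lactone ([2+2] cycloreversion to an alkene).

What is open? How high is the saddle point between the two sides? From which point do I count it? How far does the number move when I change the level on the same geometries? What does a surrounding medium do to it? Where does the step end up? I take these in turn.

I need an energy now. What follows is electronic energy at ωB97M-V/def2-TZVP on geometries from B3LYP-D3(BJ)/def2-SVP in the gas phase wherever nothing else is named, with each barrier counted from the reactant at its lowest located minimum. For the height, the calculation finds a barrier in electronic energy above the reactant at its lowest located minimum at ωB97M-V/def2-TZVP//B3LYP-D3(BJ)/def2-SVP in the gas phase that comes to 41.6 kcal/mol.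

Now the starting point of that count. The path has a minimum of its own at its reactant end, and I can count from there as well. That start gives a barrier in electronic energy above the minimum at the reactant end of the path at ωB97M-V/def2-TZVP//B3LYP-D3(BJ)/def2-SVP in the gas phase that comes to 40.7 kcal/mol.

Next I hold the structures fixed and change the level alone. Keeping the structures of the saddle point and of the minima on both sides as B3LYP-D3(BJ)/def2-SVP gave them, the barrier in electronic energy above the reactant at its lowest located minimum in the gas phase is 34.4 kcal/mol at B3LYP-D3(BJ)/def2-SVP, 42.1 kcal/mol at M06-2X/6-311+G(d,p), 39.8 kcal/mol at ωB97X-D/6-311+G(d,p) and 41.6 kcal/mol at ωB97M-V/def2-TZVP. I take the shifts against the level of the geometry one at a time. Set against B3LYP-D3(BJ)/def2-SVP, M06-2X/6-311+G(d,p)//B3LYP-D3(BJ)/def2-SVP raises the barrier, counted from the reactant at its lowest located minimum, by 7.7 kcal/mol, both in electronic energy in the gas phase. The next one is of the same form: set against B3LYP-D3(BJ)/def2-SVP, ωB97X-D/6-311+G(d,p)//B3LYP-D3(BJ)/def2-SVP raises the barrier, counted from the reactant at its lowest located minimum, by 5.4 kcal/mol, both in electronic energy in the gas phase.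

Last comes the medium, with two continuum models for each of two solvents. I begin with the first solvent. Going from the gas phase to a conductor-like polarizable continuum model of toluene at B3LYP-D3(BJ)/def2-SVP, in electronic energy, lowers the barrier, counted from the reactant at its lowest located minimum, by 2.6 kcal/mol. The second model of it comes next: going from the gas phase to the SMD (solvation model based on density) continuum model of toluene at B3LYP-D3(BJ)/def2-SVP, in electronic energy, lowers the barrier, counted from the reactant at its lowest located minimum, by 2.2 kcal/mol. I move on to the other solvent. Going from the gas phase to a conductor-like polarizable continuum model of acetonitrile at B3LYP-D3(BJ)/def2-SVP, in electronic energy, lowers the barrier, counted from the reactant at its lowest located minimum, by 5.2 kcal/mol. Its second model completes the set: going from the gas phase to the SMD (solvation model based on density) continuum model of acetonitrile at B3LYP-D3(BJ)/def2-SVP, in electronic energy, lowers the barrier, counted from the reactant at its lowest located minimum, by 4.8 kcal/mol.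

That leaves the end of the step. The step shows a reaction energy of -13.9 kcal/mol in electronic energy between the minima at the two ends of the path at ωB97M-V/def2-TZVP//B3LYP-D3(BJ)/def2-SVP in the gas phase. The path also shows a reaction energy of -17.3 kcal/mol in electronic energy between the minima at the two ends of the path at B3LYP-D3(BJ)/def2-SVP in the gas phase.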